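Groups first, straight off the drawing: `COC(=O)[C:6]#[N+:8][N-:4]C.c1ccc(C[C:1]#[CH:9])nc1>>COC(=O)[c:6]1[n:8][n:4](C)[c:1](Cc2ccccn2)[cH:9]1`. The first molecule is a short chain of three reacting atoms, C6, N8 and N4. C6 carries the ester group, a methyl ester joined through its carbonyl carbon, and is triple-bonded to N8. N8 sits in the middle and has the formal plus charge. N4 has the formal minus charge and carries a methyl group. The partner is an alkyne with two different ends. C9 is the bare end and bears one hydrogen. C1 bears a methylene group, and that methylene links on to a pyridine ring at the carbon next to the ring nitrogen.

Now the reaction: the two ends of the chain bond to the two ends of the alkyne. C6-C9 forms between the ester-bearing carbon and the hydrogen-bearing carbon, and N4-C1 forms between the methyl-bearing nitrogen and the methylene-bearing carbon. C6-N8 drops to a double bond, and C9-C1 drops to a double bond. The product has no formal charges on N8 and N4, and its new ring of five atoms is made up of C6, N8, N4, C1 and C9. In that ring, C9 with its hydrogen stands between C1 and C6.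

This reaction's class has a card (a summary in numbers, counted over reactions of one class), which rests on 31 reactions of our own computing; each is, as drawn, a 1,3-dipolar cycloaddition of a nitrile imine to an alkyne; these reactions all pair a nitrile imine with a terminal alkyne; where a reaction has more than one path, the card counts the one that bonds the substituted carbon of the alkyne to the nitrogen end of the dipole; each holds 17 to 23 non-hydrogen atoms in all. The setting: electronic energy, ωB97M-V/def2-TZVP//B3LYP-D3(BJ)/def2-SVP, the gas phase; a barrier is measured from the separated molecules. The card's barriers: median 3.2 kcal/mol; eight in ten from 1.7 kcal/mol to 7.0 kcal/mol. As an estimate for a member left out, the median of the others has a mean absolute error of 2.1 kcal/mol; for 55% of the members it lies within two kcal/mol. For this reaction the estimate, the median of the other members, is 3.2 kcal/mol. The barrier that the calculation finds for this reaction is 7.0 kcal/mol. The range of eight in ten of the card's barriers has this one at its upper edge, within 0.1 kcal/mol of that end. The estimate stands 3.8 kcal/mol too low, which is larger than the 2.1 kcal/mol that the card errs by on the mean. At the saddle point, eight of ten of the card's reactions show C6-C9 at 2.26 Å to 2.34 Å; estimate 2.30 Å, calculation 2.28 Å; eight of ten of the card's reactions show N4-C1 at 2.55 Å to 2.81 Å; estimate 2.68 Å, calculation 2.55 Å.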